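Start with what the drawing shows. The diene `N#C[C:9]1=[CH:2]C[CH:4]=[CH:6]1` is a five-membered ring with a methylene group between C2 and C4, and it carries a cyano group on C9, right next to C2. The alkyne `[CH:7]#[C:3]C#N` has a cyano group on C3 and a plain hydrogen on C7. In the product `N#C[C:3]1=[CH:7][C@H:4]2[CH:6]=[C:9](C#N)[C@@H:2]1C2` the bonds C2-C3 and C4-C7 are new bonds, so the two cyano-bearing carbons, C9 and C3, end up as neighbours of the same bridgehead C2. C9-C6 rises to a double bond, C2-C9 and C6-C4 each drop to a single bond, and the triple bond of the alkyne is drawn as a double bond in the bicycle. At the saddle point the reacting atoms form a ring of six atoms.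

How high is the climb to that saddle point? And how does the answer depend on what kind of number is asked for?

A convention is needed before any value: the level is ωB97M-V/def2-TZVP//B3LYP-D3(BJ)/def2-SVP in the gas phase and the energies are given in electronic energy, unless something else is named; a barrier is counted from the separated molecules. On that footing the calculation finds a barrier in electronic energy above the separated molecules at ωB97M-V/def2-TZVP//B3LYP-D3(BJ)/def2-SVP in the gas phase that comes to 17.8 kcal/mol.

Now the kind of energy, one rung at a time. Zero-point energy is the vibrational energy that a molecule keeps even in its lowest state, because its atoms are never at rest. With that term included, the result is a barrier in electronic energy with zero-point energy above the separated molecules at ωB97M-V/def2-TZVP//B3LYP-D3(BJ)/def2-SVP in the gas phase that comes to 19.1 kcal/mol. The next rung is a barrier in enthalpy above the separated molecules at ωB97M-V/def2-TZVP//B3LYP-D3(BJ)/def2-SVP in the gas phase that comes to 18.3 kcal/mol. After that comes a barrier in free energy (harmonic, 1 atm) above the separated molecules at ωB97M-V/def2-TZVP//B3LYP-D3(BJ)/def2-SVP in the gas phase that comes to 30.1 kcal/mol. With the other treatment of the soft vibrations the computed value is a barrier in free energy (low modes after Grimme, 1 atm) above the separated molecules at ωB97M-V/def2-TZVP//B3LYP-D3(BJ)/def2-SVP in the gas phase that comes to 30.5 kcal/mol. For the other standard state, the optimised structures yield a barrier in free energy (low modes after Grimme, 1 M) above the separated molecules at ωB97M-V/def2-TZVP//B3LYP-D3(BJ)/def2-SVP in the gas phase that comes to 28.6 kcal/mol.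

What do other levels make of the very same geometries? Side by side, the barrier in electronic energy above the separated molecules in the gas phase, always with the saddle point and the minima on both sides as optimised at B3LYP-D3(BJ)/def2-SVP, comes to 12.7 kcal/mol at B3LYP-D3(BJ)/def2-SVP, 18.9 kcal/mol at B3LYP/6-31G(d), 11.4 kcal/mol at B3LYP-D3(BJ)/6-31G(d), 17.9 kcal/mol at M06-2X/def2-TZVP and 17.8 kcal/mol at ωB97M-V/def2-TZVP. As for the shifts, set against B3LYP-D3(BJ)/def2-SVP, B3LYP/6-31G(d)//B3LYP-D3(BJ)/def2-SVP raises the barrier, counted from the separated molecules, by 6.2 kcal/mol, both in electronic energy in the gas phase. By the same yardstick, set against B3LYP-D3(BJ)/def2-SVP, B3LYP-D3(BJ)/6-31G(d)//B3LYP-D3(BJ)/def2-SVP lowers the barrier, counted from the separated molecules, by 1.3 kcal/mol, both in electronic energy in the gas phase. Likewise, set against B3LYP-D3(BJ)/def2-SVP, M06-2X/def2-TZVP//B3LYP-D3(BJ)/def2-SVP raises the barrier, counted from the separated molecules, by 5.2 kcal/mol, both in electronic energy in the gas phase.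

What does a surrounding medium do? For toluene, going from the gas phase to the SMD (solvation model based on density) continuum model of toluene at B3LYP-D3(BJ)/def2-SVP, in electronic energy, moves the barrier, counted from the separated molecules, by 0.1 kcal/mol, which counts as about the same. For acetonitrile, going from the gas phase to the SMD (solvation model based on density) continuum model of acetonitrile at B3LYP-D3(BJ)/def2-SVP, in electronic energy, lowers the barrier, counted from the separated molecules, by 1.1 kcal/mol.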